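Start with the drawing, and look at what sits where. `Fc1ccc([C:2]2=[C:8](F)[C:6](=[O:1])[C:4](=[O:10])[O:9]2)cc1` is a five-membered ring. C2 carries the 4-fluorophenyl group and is bonded to the ring oxygen O9 and to C8; C8 carries a fluorine, and C6 and C4 are both carbonyl carbons. Now look at `CC[C:2]1=[C:8](F)[C:6](=[O:1])[C:4](=[O:10])[O:9]1`: an ethyl group stands on C2, and that is the one change.

What happens to these rings? Here is the step as drawn for the 4-fluorophenyl member: `Fc1ccc([C:2]2=[C:8](F)[C:6](=[O:1])[C:4](=[O:10])[O:9]2)cc1>>[O+:10]#[C-:4].Fc1ccc([C:2](=[O:9])[C:8](F)=[C:6]=[O:1])cc1`. O9-C4 breaks and C4-C6 breaks, and C4 leaves with O10 as carbon monoxide, with C4-O10 rising to a triple bond. The remaining chain is a ketene: C6-C8 rises to a double bond, C8-C2 drops to a single bond, and O9-C2 rises to a double bond. Where, then, does the varied group sit? On C2, next to O9, an atom that loses a bond.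

What would you expect from the structures alone? The forecaster reasoned that an aryl ring on C2 would extend the conjugated chain of the reactant and lower that reactant. It thought that conjugation with the forming ketone would recover too little of this at the transition state. It reasoned that an ethyl group would have less ground-state stabilization to lose. The forecaster expected the ethyl member to have the lower barrier, and it put a size on the gap.

Energies are given in electronic energy at ωB97M-V/def2-TZVP//B3LYP-D3(BJ)/def2-SVP in the gas phase, unless something else is named, and a barrier is counted from the reactant at its lowest located minimum. Turning to the order of the two members: the blind forecast that the ethyl member would have the lower barrier holds: the barrier in electronic energy above the reactant at its lowest located minimum at ωB97M-V/def2-TZVP//B3LYP-D3(BJ)/def2-SVP in the gas phase for the 4-fluorophenyl member, 33.2 kcal/mol, is higher than that for the ethyl member, 31.1 kcal/mol. The blind forecast of 1.5 kcal/mol for the gap by which the ethyl member would lie below the other, both barriers taken in electronic energy above the reactant at its lowest located minimum at ωB97M-V/def2-TZVP//B3LYP-D3(BJ)/def2-SVP in the gas phase, came out 0.6 kcal/mol too small, which counts as a hit.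

How far apart do the two members stand? The barrier in electronic energy above the reactant at its lowest located minimum at ωB97M-V/def2-TZVP//B3LYP-D3(BJ)/def2-SVP in the gas phase of the ethyl member lies 2.1 kcal/mol below that of the 4-fluorophenyl member.

Now you look inside the two transition states. The bond orders are of Wiberg's kind, in the IAO basis and the charges are IAO charges, at B3LYP-D3(BJ)/def2-SVP. Take the breaking bonds O9-C4 and C4-C6 and the atoms they join: the two members are about the same in the mean share of their change in bond order that the two breaking bonds have made, the charge on O9, the charge on C4, the charge on C6 and the synchronicity, all at the transition state. And where on the path do these saddle points stand? The transition state is late in both members.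

Where does the step end? The reaction energy in electronic energy between the separate, relaxed molecules of the two sides at ωB97M-V/def2-TZVP//B3LYP-D3(BJ)/def2-SVP in the gas phase for the 4-fluorophenyl member, 23.2 kcal/mol, is higher than that for the ethyl member, 21.1 kcal/mol.

Finally, compare the level that supplied the geometries: the barrier in electronic energy above the reactant at its lowest located minimum at B3LYP-D3(BJ)/def2-SVP in the gas phase for the 4-fluorophenyl member, 35.9 kcal/mol, is higher than that for the ethyl member, 31.8 kcal/mol.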